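The methyl member is `[cH:8]1[cH:11][n:1][n:6][cH:10][n:9]1.C[CH:4]=[CH2:2]>>C[C@@H:4]1[C@@H:10]2[N:6]=[N:1][C@@H:11]([CH:8]=[N:9]2)[CH2:2]1`, and the hydrogen member is `[cH:8]1[cH:11][n:1][n:6][cH:10][n:9]1.[CH2:2]=[CH2:4]>>[CH:8]1=[N:9][C@@H:10]2[N:6]=[N:1][C@H:11]1[CH2:2][CH2:4]2`. Each of the two reactions drawn here, read from left to right, is a Diels-Alder reaction of an azine with an alkene or allene.

One group separates the two structures: the methyl member has a methyl group on C4 of its alkene, and the hydrogen member has a hydrogen there. The alkene is propene in the methyl member and ethene in the hydrogen member, with C2 and C4 as its double-bonded carbons. The other partner is the same triazine in both, a ring running C8, C11, N1, N6, C10, N9. Two new bonds are drawn: C11-C2 forms at one end of the alkene and C10-C4 forms at the other. None breaks as drawn. C2-C4 drops to a single bond, and in the ring N1-N6 and C8-N9 each rise to a double bond. C4, the carbon that bears the varied group, is an atom that gains a bond. Each product is a bicycle with C10 and C11 as bridgeheads, linked by three two-atom bridges: N6-N1, N9-C8 and C4-C2.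

No lower barrier is named where the two lie within 1.0 kcal/mol; the zero of both barriers is the separated molecules; both kinds of energy are computed on one set of geometries, optimised at B3LYP-D3(BJ)/def2-SVP, with the harmonic frequencies from there; the level B3LYP-D3(BJ)/def2-SVP and the gas phase apply to every barrier here; a free energy here means 298.15 K and an ideal gas at 1 atm for every molecule; two freely moving molecules have become one body at the saddle point, which trades translation and rotation for vibration, and the free energy counts this trade where the electronic energy does not. In electronic energy, the methyl member has a barrier of 16.1 kcal/mol and the hydrogen member one of 14.9 kcal/mol; between the two lies a gap of 1.2 kcal/mol, the hydrogen member being the lower. The barriers in free energy are 31.1 kcal/mol for the methyl member and 28.8 kcal/mol for the hydrogen member: the two lie 2.3 kcal/mol apart, and the hydrogen member has the lower barrier. Between electronic energy and free energy the two barriers move by +15.0 kcal/mol (the methyl member) and +13.9 kcal/mol (the hydrogen member): the gap (the hydrogen member's barrier less the methyl member's) goes from -1.2 kcal/mol to -2.3 kcal/mol and so moves by 1.1 kcal/mol. Taking the counted pairs of the class together, 319 pairs of 277 reactions, a barrier's move has a median size of 15.9 kcal/mol, a gap's move one of 0.6 kcal/mol, and eight of ten gaps move by no more than 1.1 kcal/mol; taken over the 193 pairs whose gap is called in electronic energy: the same order in free energy in 157, the other order in none, too close to call in 36; this pair is one of those counted. If a further pair of this class is in question, the gap in free energy is estimated as the gap in electronic energy, plus or minus 1.1 kcal/mol in eight cases of ten; a barrier by itself moves by 15.9 kcal/mol in the median, at least twice as far as a gap (0.6 kcal/mol); none of these numbers says how accurate the harmonic treatment is. This pair's gap moves by 1.1 kcal/mol, within the allowance of 1.1 kcal/mol; the hydrogen member has the lower barrier in electronic energy and in free energy alike: the order holds.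

How often such an estimate holds was counted on some computed cases of the class; for further cases it may hold less often.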